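Two bonds have to be made in `O=C[C:4]([CH:7]=[CH2:8])=[CH2:3].C1CC[C:1](=[S:5])C1>>O=C[C:4]1=[CH:7][CH2:8][S:5][C:1]2(CCCC2)[CH2:3]1`: C3-C1 and C8-S5. Now read along the chain with me. C1-S5 drops to a single bond, C3-C4 drops to a single bond, C7-C8 drops to a single bond, and C4-C7 rises to a double bond.

What stands on the left? The diene `C=CC(=C)C=O` brings the two carbon-carbon double bonds, and the thiocarbonyl compound `S=C1CCCC1` brings the carbon-sulfur double bond. As drawn, from left to right, this step is a hetero-Diels-Alder reaction of a diene with a thiocarbonyl compound. What stands on the right? The product `O=CC1=CCSC2(CCCC2)C1` has a six-membered ring with sulfur in it, and that ring shares one carbon with the five-membered ring.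

How high is the saddle point between the two sides? And when somebody quotes you one number for it, which number is that? Keep both questions open for a moment, and keep one thing in view: every barrier in this lecture belongs to the same saddle point.

For this lecture, energies are given in electronic energy at ωB97M-V/def2-TZVP//B3LYP-D3(BJ)/def2-SVP in the gas phase and a barrier is counted from the separated molecules, unless something else is named. The saddle point of this step has a barrier of 14.0 kcal/mol in electronic energy above the separated molecules at ωB97M-V/def2-TZVP//B3LYP-D3(BJ)/def2-SVP in the gas phase.

What happens when you add the zero-point term? The same saddle point then carries a barrier of 15.5 kcal/mol in electronic energy with zero-point energy above the separated molecules at ωB97M-V/def2-TZVP//B3LYP-D3(BJ)/def2-SVP in the gas phase. And the enthalpy? Here the calculation has a barrier of 15.0 kcal/mol in enthalpy above the separated molecules at ωB97M-V/def2-TZVP//B3LYP-D3(BJ)/def2-SVP in the gas phase.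

Now go on to free energy. With the harmonic treatment, the step shows a barrier of 28.2 kcal/mol in free energy (harmonic, 1 atm) above the separated molecules at ωB97M-V/def2-TZVP//B3LYP-D3(BJ)/def2-SVP in the gas phase. Seen as a shift, going from electronic energy to free energy (harmonic, 1 atm) at B3LYP-D3(BJ)/def2-SVP in the gas phase raises the barrier, counted from the separated molecules, by 14.2 kcal/mol.

Does the treatment of the low modes change the number? With the low modes after Grimme, you get a barrier of 28.9 kcal/mol in free energy (low modes after Grimme, 1 atm) above the separated molecules at ωB97M-V/def2-TZVP//B3LYP-D3(BJ)/def2-SVP in the gas phase.

One choice is left for you to look at. The standard state of a free energy for dissolved molecules is the reference concentration at which every species is taken, and the value of the free energy belongs to that choice. Move to the molar reference, and the harmonic treatment gives a barrier of 26.3 kcal/mol in free energy (harmonic, 1 M) above the separated molecules at ωB97M-V/def2-TZVP//B3LYP-D3(BJ)/def2-SVP in the gas phase. The same reference with the low modes after Grimme brings you to a barrier of 27.0 kcal/mol in free energy (low modes after Grimme, 1 M) above the separated molecules at ωB97M-V/def2-TZVP//B3LYP-D3(BJ)/def2-SVP in the gas phase.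

That covers the climb, so where does the step lead?

The path shows a reaction energy that comes to -36.7 kcal/mol in electronic energy between the minima at the two ends of the path at ωB97M-V/def2-TZVP//B3LYP-D3(BJ)/def2-SVP in the gas phase.

The step has a reaction energy that comes to -32.8 kcal/mol in electronic energy between the minima at the two ends of the path at B3LYP-D3(BJ)/def2-SVP in the gas phase.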